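How high is the barrier of this reaction, and which of its several numbers do I quote when someone asks?

Let us begin with the groups on the reacting atoms, in the reaction as drawn: `CS/[CH:7]=[CH:4]/[CH:3]=[CH2:8].C/[CH:1]=[CH:2]/C=O>>CS[C@H:7]1[CH:4]=[CH:3][CH2:8][C@@H:1](C)[C@@H:2]1C=O`. The diene is a chain of four carbons, C7, C4, C3 and C8. A methylthio group sits on C7, while C8 is a bare methylene end. In the dienophile, a methyl group sits on C1 and a formyl group on C2. C8-C1 forms and C7-C2 forms. C4-C7 and C8-C3 each drop to a single bond, C3-C4 rises to a double bond, and C1-C2 drops to a single bond. The product has a six-membered ring with the methylthio and formyl groups on neighbouring carbons.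

The step drawn here, read from left to right, is a Diels-Alder reaction.

From these structures, the forecaster reasoned that the lone pair on sulfur would push electron density into the diene. It expected the aldehyde group to withdraw electrons from the dienophile. The forecaster argued that C8 and C1 would be the best matched ends. That pairing should give a lower barrier than an unactivated diene and alkene would have. The methyl on C1 and the methylthio group on C7 were expected to work against this. For the overall energy, the forecaster reasoned that making new single bonds from double bonds and closing a ring would be strongly exothermic. It expected the lost conjugation in both partners and the adjacent substituents to reduce that somewhat.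

The saddle point in question is the exo one, with six reacting atoms in its ring and the formyl group s-cis to the C1-C2 double bond. It carries several correct numbers, and we take them one kind of energy at a time. Start from one convention: unless something else is named, an energy here is an electronic energy at ωB97M-V/def2-TZVP on geometries from B3LYP-D3(BJ)/def2-SVP in the gas phase and a barrier is counted from the separated molecules.

On that footing the calculation finds a 17.2 kcal/mol barrier in electronic energy above the separated molecules at ωB97M-V/def2-TZVP//B3LYP-D3(BJ)/def2-SVP in the gas phase. The blind forecast of 17.0 kcal/mol for the barrier in electronic energy above the separated molecules at ωB97M-V/def2-TZVP//B3LYP-D3(BJ)/def2-SVP in the gas phase proved 0.2 kcal/mol too low, which counts as a hit.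

Move on one kind of energy and you reach a 19.4 kcal/mol barrier in electronic energy with zero-point energy above the separated molecules at ωB97M-V/def2-TZVP//B3LYP-D3(BJ)/def2-SVP in the gas phase. The next kind along gives an 18.4 kcal/mol barrier in enthalpy above the separated molecules at ωB97M-V/def2-TZVP//B3LYP-D3(BJ)/def2-SVP in the gas phase.

The kind of energy that enters the rate of a step comes next, taken as the difference between the saddle point and the starting molecules in a chosen standard state.

For this step the computed value is a 33.1 kcal/mol barrier in free energy (harmonic, 1 atm) above the separated molecules at ωB97M-V/def2-TZVP//B3LYP-D3(BJ)/def2-SVP in the gas phase. Going from electronic energy to free energy (harmonic, 1 atm) at B3LYP-D3(BJ)/def2-SVP in the gas phase raises the barrier, counted from the separated molecules, by 15.9 kcal/mol. A different treatment of the low modes gives a 33.5 kcal/mol barrier in free energy (low modes after Grimme, 1 atm) above the separated molecules at ωB97M-V/def2-TZVP//B3LYP-D3(BJ)/def2-SVP in the gas phase. A change of standard state brings a 31.2 kcal/mol barrier in free energy (harmonic, 1 M) above the separated molecules at ωB97M-V/def2-TZVP//B3LYP-D3(BJ)/def2-SVP in the gas phase. With both changes in place, the figure is a 31.6 kcal/mol barrier in free energy (low modes after Grimme, 1 M) above the separated molecules at ωB97M-V/def2-TZVP//B3LYP-D3(BJ)/def2-SVP in the gas phase.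

Now to where the step leads. The path ends with a -36.6 kcal/mol reaction energy in electronic energy between the minima at the two ends of the path at ωB97M-V/def2-TZVP//B3LYP-D3(BJ)/def2-SVP in the gas phase. The geometry level gives a -31.6 kcal/mol reaction energy in electronic energy between the minima at the two ends of the path at B3LYP-D3(BJ)/def2-SVP in the gas phase. The separate molecules give a -40.0 kcal/mol reaction energy in electronic energy between the separate, relaxed molecules of the two sides at ωB97M-V/def2-TZVP//B3LYP-D3(BJ)/def2-SVP in the gas phase. The blind forecast of -33.0 kcal/mol for the reaction energy in electronic energy between the separate, relaxed molecules of the two sides at ωB97M-V/def2-TZVP//B3LYP-D3(BJ)/def2-SVP in the gas phase proved 7.0 kcal/mol too high.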